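How high a price does this ring closure ask, and which of the two molecules pays the bigger share of it?

Start from the drawing: `CC(=O)[C:9]#[N+:6][S-:7].C1COC([C:5]#[N:1])O1>>CC(=O)[c:9]1[n:6][s:7][c:5](C2OCCO2)[n:1]1`. As drawn, from left to right, this step is a 1,3-dipolar cycloaddition of a nitrile sulfide to a nitrile. Partner A is `CC(=O)[C:9]#[N+:6][S-:7]`, which bears N6, S7 and C9, and partner B is `[N:1]#[C:5]C1OCCO1`, which bears N1 and C5.

Look at partner A as a short chain. C9 carries the acetyl group, N6 stands between C9 and S7, and S7 is the open end of the chain. In partner B, C5 and N1 make up the cyano group, and C5 hangs on a ring carbon that has two oxygens beside it. The atom labels in the drawing settle how the pieces join: C9 goes to N1 and S7 goes to C5. Two bonds form, C9-N1 and S7-C5, and nothing has to break. The product holds a new five-membered ring with one sulfur and two nitrogens in it. C9-N6 and N1-C5 are both drawn triple at the start, and both end up inside that ring.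

That leaves plain questions for a chemist to ask. Does one new bond run ahead of the other, or do they grow in step? How far along is the whole event at the top of the climb? Which way does charge move?

At the saddle point the calculation has C9-N1 at 2.16 Å and S7-C5 at 2.58 Å at the transition state. For scale, the product has C9-N1 measuring 1.38 Å at the product end of the path and S7-C5 measuring 1.74 Å. The charges are IAO charges and the bond orders are of Wiberg's kind, in the IAO basis, at B3LYP-D3(BJ)/def2-SVP. C9-N1 has covered 20% of the way to its product bond order at the transition state, and S7-C5 has covered 21% of the way to its product bond order. S7-C5 and C9-N1 are about equally far along at the transition state. The two old multiple bonds at that point carry a bond order of 2.19 for C9-N6 at the transition state and a bond order of 2.62 for N1-C5. This is an early transition state, and the path runs in one stage.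

Now the electrons. Partner A has given up 0.09 e of charge at the transition state, and partner B has taken up 0.09 e of charge at the transition state. At the open end of the chain, the calculation sets S7 with a charge of -0.07 e at the reactant end of the path beside S7 with a charge of 0.06 e at the transition state. On the orbital side, the gap from the HOMO of partner B to the LUMO of partner A at B3LYP-D3(BJ)/def2-SVP, 5.4 eV, is smaller than the gap from the HOMO of partner A to the LUMO of partner B at B3LYP-D3(BJ)/def2-SVP, 6.7 eV.

Then comes the bill. What follows is electronic energy at ωB97M-V/def2-TZVP on geometries from B3LYP-D3(BJ)/def2-SVP in the gas phase wherever nothing else is named, with each barrier counted from the separated molecules. Bending each molecule into its saddle-point shape has a cost, and here the electronic distortion energy of partner A at B3LYP-D3(BJ)/def2-SVP in the gas phase, 13.5 kcal/mol, is larger than that of partner B, 5.7 kcal/mol. Set against that bill is an electronic interaction energy of -18.7 kcal/mol between the two distorted partners at the transition state at B3LYP-D3(BJ)/def2-SVP in the gas phase.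

How high is the climb itself? The calculation arrives at a barrier in electronic energy above the separated molecules at ωB97M-V/def2-TZVP//B3LYP-D3(BJ)/def2-SVP in the gas phase that comes to 4.0 kcal/mol. The step closes with a reaction energy of -62.6 kcal/mol in electronic energy between the separate, relaxed molecules of the two sides at ωB97M-V/def2-TZVP//B3LYP-D3(BJ)/def2-SVP in the gas phase.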